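Drawn out, the step reads `C/[C:5](CC#N)=[S+:6]\[O-:8].FC(F)(F)[C:3]#[C:7]C(F)(F)F>>C[C@@:5]1(CC#N)[S:6][O:8][C:7](C(F)(F)F)=[C:3]1C(F)(F)F`. On the left, C5 carries a methyl group and a methylene that bears the cyano group, and a double bond joins C5 to S6. S6 carries the formal positive charge and is bonded to O8, which carries the formal negative charge, so a chain of three atoms runs from carbon through sulfur to oxygen. The second partner holds C3 and C7 in a triple bond, and each of these two carbons bears one trifluoromethyl group. None of the five atoms concerned bears a hydrogen. The two ends of the chain meet the two ends of the triple bond: C5 joins C3, and O8 joins C7. Two bonds form in this step, C5-C3 and O8-C7, and none breaks. C5-S6 drops to a single bond, and C3-C7 drops to a double bond. The formal charges are gone on the right, where S6 and O8 are neutral as drawn. The product is a ring of five atoms, read round as C5, S6, O8, C7, C3, with sulfur and oxygen bonded to each other inside it. C5 now holds four different groups, the methyl group, the cyano-bearing methylene, S6 and C3, and the drawing gives it one configuration. C3 and C7 share the ring's double bond and keep their trifluoromethyl groups. At the saddle point the reacting atoms form a ring of five atoms.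

No structure was relaxed in a solvent: each number there rests on single points at the gas-phase geometries and is set against the gas phase; energies are electronic, at B3LYP-D3(BJ)/def2-SVP, the barrier counted from the complex of the two partners; 0.5 kcal/mol or less counts as about the same. In the calculation, the step that closes this ring has a barrier of 16.0 kcal/mol in the gas phase. In acetonitrile the conductor-like model raises the barrier by 0.7 kcal/mol and SMD raises it by 0.6 kcal/mol. In toluene the conductor-like model raises the barrier by 0.3 kcal/mol and SMD raises it by 0.4 kcal/mol: both count as about the same as in the gas phase. Acetonitrile and toluene leave the barrier about where the other does, 0.4 kcal/mol apart, both in the conductor-like model. The charges are IAO charges. The labelled atoms are C5, S6 and O8 of the three-atom chain and C3 and C7 of the triple bond, and at them C5-C3 and O8-C7 form, C5-S6 drops to a single bond and C3-C7 drops to a double bond. Signs aside, the labelled atoms bear 0.30 e less charge at the transition state than at the reactant end of the path. Of every 100 steps computed alike whose labelled atoms bear over 0.10 e less charge, signs aside, at the transition state, acetonitrile in the conductor-like model lowers the barrier in 31, leaves it about the same in 36 and raises it in 33: this step is one of the 33 with the higher barrier; in SMD acetonitrile raises this step's barrier.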